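The ring of atoms in which the bonds change has six members at the saddle point of the step `C1N[CH2:8][C:3]1(C[CH:2]=[O:1])[OH:6]>>C1N[CH2:8][CH:2]([OH:1])C[C:3]1=[O:6]`: C2, C8, C3, O6, H6 and O1. The bonds that change in this step: a carbon-carbon bond forms, a hydrogen-oxygen bond forms, a carbon-carbon bond breaks, a hydrogen-oxygen bond breaks, a carbon-oxygen single bond becomes a double bond and a carbon-oxygen double bond becomes a single bond; the members of its class, steps that start from one molecule, drawn from two public data sets and recomputed here, share this pattern. For the class it counts which bonds change and which of them share an atom, nothing else in the molecule; no member has more than 10 non-hydrogen atoms. The reactant `[O:1]=[CH:2]C[C:3]1([OH:6])CN[CH2:8]1` is built on a four-membered ring of one nitrogen and three carbons. The nitrogen carries one hydrogen and is bonded to the methylene carbon C8 and to a second, unlabelled methylene carbon, and both of these carbons are bonded to C3. C3 bears the hydroxyl group O6-H6 and a side chain: a methylene carbon bonded to the aldehyde carbon C2, which carries one hydrogen and the oxygen O1. In the step, C8-C3 breaks, which opens the four-membered ring, and C2-C8 forms. O6-H6 breaks and O1-H6 forms. C3-O6 rises to a double bond, and C2-O1 drops to a single bond. The product `[O:6]=[C:3]1CN[CH2:8][CH:2]([OH:1])C1` has a new six-membered ring of one nitrogen and five carbons, in which C3 now bears a ketone oxygen and C2 bears a hydroxyl group and one hydrogen. In this class one molecule passes through the saddle point; level, geometries and harmonic frequencies: B3LYP-D3(BJ)/def2-SVP, gas phase; both barriers count from the minimum at the reactant end of the path. The zero-point energy is the vibrational energy left at absolute zero; the saddle point's share less the starting point's is added to the electronic barrier. This step has an electronic barrier of 47.2 kcal/mol; with zero-point energy it stands at 44.5 kcal/mol: a correction of -2.7 kcal/mol. Four in five of 162 counted steps of the class show a correction from -4.6 kcal/mol to -2.2 kcal/mol, median -3.3 kcal/mol; this step's correction lies inside that range. On a further step of the class take 3.3 kcal/mol off the electronic barrier and keep a margin of 1.3 kcal/mol: that held in at least four of five counted steps. For this step the median correction gives 43.9 kcal/mol, the computed barrier 44.5 kcal/mol: a gap of 0.6 kcal/mol, inside the margin. With the geometries unchanged, a better level, ωB97M-V/def2-TZVP, gives this step an electronic barrier of 54.2 kcal/mol.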